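What the forecaster had before it was a pair of drawn structures, the list of bonds that change, and the method and medium; what it lacked was every number of the calculation. The drawing is this: `N#C[CH-:3][O+:6]=[CH2:5].C#[CH:9]>>C#[C:9][CH2:5][O:6][CH2:3]C#N`. To fix the names, partner A is `[CH2:5]=[O+:6][CH-:3]C#N`, which bears C3, C5 and O6, and partner B is `C#[CH:9]`, which bears H9 and C9. In partner A the carbon C3 is drawn with a negative formal charge and carries the cyano group, O6 is drawn with a positive formal charge, and C5 is the methylene end joined to O6 by a double bond. In partner B the carbon C9 carries H9. In the product `C#[C:9][CH2:5][O:6][CH2:3]C#N` the former H9 sits on C3 and C9 is joined to C5. On the way C3-H9 forms, C5-C9 forms and C9-H9 breaks, while C5-O6 drops to a single bond.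

The forecaster reasoned that C3 would take H9 as a proton and that the electron density left on C9 would then be discharged into a bond to C5. It expected the proton transfer to run in front, since it thought C3 a decent base and H9 the most acidic hydrogen on offer. The new carbon-carbon bond was expected to wait until negative charge had begun to gather on C9. The forecaster argued that the cyano group would steady partner A and weaken C3 as a base, so that the barrier should be pushed up. From this it guessed a C3-H9 contact already developed at the saddle point and a C5-C9 contact still long. The forecaster judged that a proton transfer in front and a carbon-carbon bond in the rear would balance out, so it expected a central transition state.

The geometry comes next, beginning with the hydrogen. The optimised saddle point has C3-H9 measuring 2.09 Å at the transition state, against C3-H9 measuring 1.11 Å at the product end of the path. On this distance, the blind forecast of 1.35 Å for C3-H9 at the transition state was 0.74 Å too short. The bond that H9 is to leave can be followed in the same way: the saddle point shows C9-H9 measuring 1.12 Å, and the starting complex shows C9-H9 measuring 1.08 Å at the reactant end of the path. The carbon-carbon contact is the remaining one, and the same structure has C5-C9 measuring 2.08 Å at the transition state. The forecast of 2.30 Å for C5-C9 was 0.22 Å too long.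

The character of the saddle point is checked by its vibration, which is a single imaginary frequency of 350i cm-1. Within that mode, C5-C9 makes up 94% of the stretching of the three forming and breaking bonds in the imaginary mode, and C3-H9 makes up 5% of the stretching of the three forming and breaking bonds in the imaginary mode.

How high does this point stand? A convention is needed to answer that: unless something else is named, an energy here is an electronic energy at ωB97M-V/def2-TZVP on geometries from B3LYP-D3(BJ)/def2-SVP in the gas phase, and a barrier is counted from the complex of the two partners. Across the three methods applied to the same geometries, the barrier in electronic energy above the complex of the two partners in the gas phase, always with the saddle point and the minima on both sides as optimised at B3LYP-D3(BJ)/def2-SVP, comes to 9.0 kcal/mol at B3LYP-D3(BJ)/def2-SVP, 9.6 kcal/mol at M06-2X/def2-TZVP and 10.4 kcal/mol at ωB97M-V/def2-TZVP. As to the height of the climb, the blind forecast of 20.0 kcal/mol for the barrier in electronic energy above the complex of the two partners at ωB97M-V/def2-TZVP//B3LYP-D3(BJ)/def2-SVP in the gas phase was 9.6 kcal/mol too high. The other end of the path is fixed by a reaction energy of -67.7 kcal/mol in electronic energy between the minima at the two ends of the path at ωB97M-V/def2-TZVP//B3LYP-D3(BJ)/def2-SVP in the gas phase.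

There remains the question of how far each bond has come at the saddle point, which calls for a second convention: bond orders are Wiberg bond orders in the IAO basis and charges are IAO charges, at B3LYP-D3(BJ)/def2-SVP. For the carbon-carbon bond, C5-C9 stands at 34% of its change in bond order at the transition state. For the two bonds to hydrogen, C3-H9 stands at 10% of its change in bond order, and C9-H9 stands at 9% of its change in bond order. In the calculation along the path C5-C9 changes before C3-H9, and along the path C9-H9 and C3-H9 change together. The blind forecast that the proton transfer would run in front of the new carbon-carbon bond therefore does not hold. Averaged over the set, the three forming and breaking bonds have made 18% of their change in bond order on average at the transition state. Concerning the place of the saddle point on the path, the blind forecast that the transition state would be central does not hold: the transition state is early.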